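`CO[C:2]1=[C:4](Cl)[CH2:3][S:5](=O)(=O)[CH2:7]1>>CO[C:2]([C:4](Cl)=[CH2:3])=[CH2:7].O=[S:5]=O`

`CO[C:2]1=[C:4]([Si](C)(C)C)[CH2:3][S:5](=O)(=O)[CH2:7]1>>CO[C:2]([C:4]([Si](C)(C)C)=[CH2:3])=[CH2:7].O=[S:5]=O`

Read from left to right, both reactions drawn here are of one class: each is a cheletropic loss of sulfur dioxide from a 3-sulfolene to a diene.

What stays the same in both reactions is the ring and what happens to it. Each starting material is a five-membered ring of four carbons and one sulfur, and the sulfur carries two oxygens. In the chloro member and the trimethylsilyl member alike, S5 sits between the methylene carbons C3 and C7, C2 and C4 share the ring double bond, and C2 carries a methoxy group. Two bonds break, C3-S5 and C7-S5, and the sulfur leaves with both its oxygens. No new bond forms between atoms that were apart. The four-carbon chain stays in one piece while its bonds rearrange: C3-C4 rises to a double bond, C2-C7 rises to a double bond, and C4-C2 drops to a single bond. One group is changed, and it sits on C4: a chlorine atom in the chloro member, a trimethylsilyl group in the trimethylsilyl member. C4 is in neither breaking bond; it is the neighbour of C3, which loses its bond to sulfur. The products are sulfur dioxide and a diene, with C3 and C7 as its two methylene ends, the methoxy group on C2 and the changed group on C4.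

The level and the medium stay the same throughout: B3LYP-D3(BJ)/def2-SVP, in the gas phase; both kinds of energy rest on the geometries computed at B3LYP-D3(BJ)/def2-SVP, and the harmonic frequencies are computed there too; two barriers that lie 1.0 kcal/mol or less apart count as too close to call; a barrier means, for both members, the height above the reactant at its lowest located minimum; a free energy here means 298.15 K and an ideal gas at 1 atm for every molecule.

In electronic energy, the chloro member has a barrier of 19.2 kcal/mol and the trimethylsilyl member one of 16.4 kcal/mol; the gap is 2.8 kcal/mol, and the lower barrier is the trimethylsilyl member's.

In free energy the barrier is 16.8 kcal/mol for the chloro member and 15.2 kcal/mol for the trimethylsilyl member; the gap is 1.6 kcal/mol, and the lower barrier is the trimethylsilyl member's.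

The change from electronic energy to free energy moves the chloro member's barrier by -2.4 kcal/mol and the trimethylsilyl member's by -1.2 kcal/mol; the trimethylsilyl member's barrier less the chloro member's makes a gap of -2.8 kcal/mol before the change and of -1.6 kcal/mol after, a move of 1.2 kcal/mol.

Over 397 counted pairs, made of 293 reactions of this class, barriers move by 2.5 kcal/mol in the median, gaps by 0.4 kcal/mol, each taken without its sign; in eight of ten pairs the gap moves by 1.2 kcal/mol at most; 225 of the pairs have a gap that is called in electronic energy: in free energy the order is kept in 179 of these, turned round in none and too close to call in 46; the count holds this pair too.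

As for a further pair of this class, what the gap is in electronic energy serves as the estimate in free energy, and 1.2 kcal/mol is what eight of ten keep within; against a gap's 0.4 kcal/mol, a barrier's own median move is 2.5 kcal/mol: twice as much or more; the 1.2 kcal/mol comes from the spread of the gaps' moves and holds nothing of the error of the harmonic treatment.

For this pair the gap's move is 1.2 kcal/mol: within the 1.2 kcal/mol of eight in ten; the order of the two holds, with the trimethylsilyl member the lower in electronic energy as in free energy.

How often such an estimate holds was counted on some computed cases of the class; for further cases it may hold less often.

Outside that comparison, on the same geometries, the more reliable ωB97M-V/def2-TZVP gives electronic barriers of 32.1 kcal/mol for the chloro member and 30.6 kcal/mol for the trimethylsilyl member. In free energy, by the same corrections as above, they become 29.7 kcal/mol for the chloro member and 29.4 kcal/mol for the trimethylsilyl member, so there the two barriers are too close to rank.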